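The question is how high the barrier of the step `COC(=O)[c:9]1o[cH:7][cH:3][cH:1]1.CC(=O)OC[CH:6]=[O:4]>>COC(=O)[C@@:9]12O[C@@H:7]([CH:3]=[CH:1]1)[C@H:6](COC(C)=O)[O:4]2` stands, and what that height depends on. C9 carries the methyl ester group and stands next to the ring oxygen of the furan, and C7, on the other side of that oxygen, carries hydrogen. C6 is the aldehyde carbon, double-bonded to O4, and it carries the acetoxymethyl group. The new bonds C7-C6 and C9-O4 must form. C3-C1 rises to a double bond, while C7-C3, C1-C9 and C6-O4 each drop to a single bond. As drawn, from left to right, this step is a hetero-Diels-Alder reaction of a diene with a heterodienophile. The reacting atoms form a ring of six atoms at the exo transition state.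

The forecaster reasoned that the furan would be a weak diene, since its ring stabilisation would have to be given up and the ester group on C9 should draw electron density from the ring. The forecaster assumed that nothing would activate the carbonyl group, so the barrier should get no help from that side. For the reaction energy the forecaster argued that the lost ring stabilisation would offset much of the gain from the new bonds, and it expected the product to lie below the separated molecules.

Energies are given in electronic energy at ωB97M-V/def2-TZVP//B3LYP-D3(BJ)/def2-SVP in the gas phase and a barrier is counted from the separated molecules, unless something else is named. The calculation finds a 24.5 kcal/mol barrier at ωB97M-V/def2-TZVP//B3LYP-D3(BJ)/def2-SVP in the gas phase, in electronic energy, above the separated molecules. The blind forecast of 27.0 kcal/mol for the barrier in electronic energy above the separated molecules at ωB97M-V/def2-TZVP//B3LYP-D3(BJ)/def2-SVP in the gas phase lies 2.5 kcal/mol over the calculated value.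

The kinds of energy come next, one at a time. Zero-point energy brings a 26.6 kcal/mol barrier at ωB97M-V/def2-TZVP//B3LYP-D3(BJ)/def2-SVP in the gas phase, in electronic energy with zero-point energy, above the separated molecules. Enthalpy comes with a 25.5 kcal/mol barrier at ωB97M-V/def2-TZVP//B3LYP-D3(BJ)/def2-SVP in the gas phase, in enthalpy, above the separated molecules. Free energy comes with a 41.4 kcal/mol barrier at ωB97M-V/def2-TZVP//B3LYP-D3(BJ)/def2-SVP in the gas phase, in free energy (harmonic, 1 atm), above the separated molecules.

The treatment of low modes after Grimme gives each vibration an entropy between that of a harmonic oscillator and that of a free rotor, closer to the rotor the softer the vibration, while zero-point energy and enthalpy stay harmonic. That treatment brings a 41.7 kcal/mol barrier at ωB97M-V/def2-TZVP//B3LYP-D3(BJ)/def2-SVP in the gas phase, in free energy (low modes after Grimme, 1 atm), above the separated molecules. A change of standard state leads to a 39.5 kcal/mol barrier at ωB97M-V/def2-TZVP//B3LYP-D3(BJ)/def2-SVP in the gas phase, in free energy (harmonic, 1 M), above the separated molecules and to a 39.8 kcal/mol barrier at ωB97M-V/def2-TZVP//B3LYP-D3(BJ)/def2-SVP in the gas phase, in free energy (low modes after Grimme, 1 M), above the separated molecules.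

So far the count has begun at the separated molecules. The two partners also form a complex, and that minimum is a starting point of its own. From there the calculation has a 31.1 kcal/mol barrier at ωB97M-V/def2-TZVP//B3LYP-D3(BJ)/def2-SVP in the gas phase, in electronic energy, above the complex of the two partners. The same starting point carries a 34.7 kcal/mol barrier at ωB97M-V/def2-TZVP//B3LYP-D3(BJ)/def2-SVP in the gas phase, in free energy (low modes after Grimme, 1 M), above the complex of the two partners. As for the distance between the two zeros, counted from the complex of the two partners the barrier in electronic energy at B3LYP-D3(BJ)/def2-SVP in the gas phase is 10.3 kcal/mol higher than counted from the separated molecules. One caution: in a basis of this size each partner borrows the other's basis functions once the two are close, which lowers the complex and the transition state by a few kcal/mol against the separated molecules (basis-set superposition).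

The step ends with a reaction energy of 10.2 kcal/mol at ωB97M-V/def2-TZVP//B3LYP-D3(BJ)/def2-SVP in the gas phase, in electronic energy, between the minima at the two ends of the path. The same two minima also carry a reaction energy of 18.0 kcal/mol at B3LYP-D3(BJ)/def2-SVP in the gas phase, in electronic energy, between the minima at the two ends of the path. The two sides show a reaction energy of 3.6 kcal/mol at ωB97M-V/def2-TZVP//B3LYP-D3(BJ)/def2-SVP in the gas phase, in electronic energy, between the separate, relaxed molecules of the two sides. The blind forecast of -6.0 kcal/mol for the reaction energy in electronic energy between the separate, relaxed molecules of the two sides at ωB97M-V/def2-TZVP//B3LYP-D3(BJ)/def2-SVP in the gas phase lies 9.6 kcal/mol under the calculated value.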